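`O=[C:5]1[CH:4]=[C:2](Cl)[C@@H:6]1c1ccco1`

C5-C6 breaks, and no bond has to be made between atoms that are apart in the reactant; the other three changes take place along the chain of atoms that stays connected. C5-C4 rises to a double bond, C2-C6 rises to a double bond, and C4-C2 drops to a single bond. Written with its labels, the whole step is `O=[C:5]1[CH:4]=[C:2](Cl)[C@@H:6]1c1ccco1>>O=[C:5]=[CH:4]/[C:2](Cl)=[CH:6]/c1ccco1`.

The reactant, `O=[C:5]1[CH:4]=[C:2](Cl)[C@@H:6]1c1ccco1`, is a ketone whose carbonyl carbon belongs to a carbocycle of four ring atoms, and that ring also holds one carbon-carbon double bond. Read round the ring by its labels, C5 bears the carbonyl oxygen and is bonded to C4 and C6. C4 bears one hydrogen and C2 bears a chlorine atom; these two are the alkene carbons of the ring. C6 is the one saturated ring carbon and, as drawn, a stereocentre: it bears a hydrogen and a furan ring, attached through the furan carbon next to the furan oxygen. The furan ring therefore sits directly on one end of the bond that breaks, the carbonyl oxygen sits on the other end, and the chlorine atom sits on C2, the ring neighbour of C6.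

The product, `O=[C:5]=[CH:4]/[C:2](Cl)=[CH:6]/c1ccco1`, is an open chain, and the furan ring is the one ring left in it. C5 keeps its oxygen and is now the central carbon of a ketene unit, with C4 as the other carbon of that unit. C4 keeps its hydrogen and links the ketene unit to C2. C2 keeps its chlorine atom, now on an interior alkene carbon of the chain. C6 keeps its hydrogen and the furan ring, which places that ring at the end of the chain opposite the ketene oxygen. C6 is no longer a stereocentre; as drawn, the furan ring and C4 stand on opposite sides of the new alkene unit. Every atom of the reactant is present in the product, so the step is an isomerisation.

This reaction's class has a card, which rests on 45 reactions of our own computing; each is, as drawn, an electrocyclic ring opening of a cyclobutenone to a vinylketene, and has a path that joins its two ends; all of them lie outside the larger kinds of reactant in this class, and have an aryl or hetaryl group as their varied group. Energies are electronic energies at ωB97M-V/def2-TZVP//B3LYP-D3(BJ)/def2-SVP in the gas phase; a barrier counts from the minimum at the reactant end of the path. Eight of ten barriers of the card lie between 21.7 kcal/mol and 32.7 kcal/mol; the median is 26.0 kcal/mol. As an estimate for a member left out, the median of the others has a mean absolute error of 3.2 kcal/mol; for 42% of the members it lies within two kcal/mol. This reaction's own estimate, made without it, is 26.0 kcal/mol. Computed for this reaction itself, the barrier is 22.1 kcal/mol. Against the card's middle eight tenths this barrier lies inside the span. At 3.9 kcal/mol too high, the estimate's miss is larger than the card's mean error of 3.2 kcal/mol. At the saddle point, for C5-C6 eight of ten of the card's reactions have 2.09 Å to 2.17 Å, the card estimates 2.13 Å, and the calculation gives 2.11 Å. The saddle point is central, judged by how far the bond changes have come.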